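Which bonds break in `CC[n:5]1[n:1][c:3](C(OC)OC)[o:8][c:6]1=O>>CC[N-:5][N+:1]#[C:3]C(OC)OC.O=[C:6]=[O:8]`, and what does each atom hold at the end?

The step drawn here, read from left to right, is a loss of carbon dioxide from a 1,3,4-oxadiazol-2(3H)-one to a nitrile imine.

C3-O8 and N5-C6 are the two bonds that break, and the step makes no bond between atoms that were apart. The reactant is a five-membered ring running N5, N1, C3, O8, C6 and back to N5. N5 bears an ethyl group. C3 bears a dimethoxymethyl group, a carbon with one hydrogen and two methoxy groups. C6 carries an unlabelled carbonyl oxygen. Breaking C3-O8 and N5-C6 cuts the ring in two places and gives two molecules. One is carbon dioxide, in which C6 holds O8 and the unlabelled oxygen, and C6-O8 rises to a double bond. The other is an open chain with the ethyl group on N5 and the dimethoxymethyl group on C3. C3-N1, drawn double in the ring, is drawn triple in this chain. N5 carries a formal negative charge and N1 a formal positive charge, and the chain as a whole is neutral.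

Nothing was optimised in a solvent model: the gas-phase geometries are kept, and the energy in such a model is computed on them as they are; every barrier is taken from the reactant at its lowest located minimum; every barrier here is an electronic energy at B3LYP-D3(BJ)/def2-SVP. This step's barrier stands at 55.9 kcal/mol in the gas phase and at 53.7 kcal/mol in a conductor-like polarizable continuum model of acetonitrile, a shift of -2.2 kcal/mol with the change of medium. Taking the 111 counted steps of the class together, this change of medium moves the barrier by -4.0 kcal/mol in the median; -5.4 kcal/mol to -2.7 kcal/mol covers eight of ten steps; this step, itself counted, lies above that span. With a further step of the class in view, to get the barrier in the conductor-like model of acetonitrile, take 4.0 kcal/mol off the one in the gas phase; the margin that goes with the estimate is 1.4 kcal/mol (so far does the span reach from its median); the margin takes up the spread of the shift: how near a continuum model comes to a real solvent is another matter. Worked through for this step, 55.9 kcal/mol less 4.0 kcal/mol equals 51.9 kcal/mol; in the conductor-like model of acetonitrile the calculation finds 53.7 kcal/mol, so that 1.8 kcal/mol lies between the two, outside the margin; with nothing taken off the gap would be 2.2 kcal/mol.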